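`CC[N:4]=[N+:5]=[N-:3].C[C:2]#[C:6]c1ccoc1`

What does exchanging the 3-furyl group on C6 for a difluoromethyl group do to the addition of an azide across an alkyne? The 3-furyl member is drawn as `CC[N:4]=[N+:5]=[N-:3].C[C:2]#[C:6]c1ccoc1>>CC[n:4]1[n:5][n:3][c:6](-c2ccoc2)[c:2]1C`, and the difluoromethyl member as `CC[N:4]=[N+:5]=[N-:3].C[C:2]#[C:6]C(F)F>>CC[n:4]1[n:5][n:3][c:6](C(F)F)[c:2]1C`. Both start from the azide `CC[N:4]=[N+:5]=[N-:3]`, whose ethyl group stands on N4, with N5 in the middle of the chain and N3 at its end. The alkyne partner is `C[C:2]#[C:6]c1ccoc1` in one member and `C[C:2]#[C:6]C(F)F` in the other. Each alkyne carries a methyl group on C2, and the group that varies stands on C6. Two bonds form, N4-C2 and N3-C6, and the chain of three nitrogens and the two alkyne carbons close into a ring of five atoms. The change therefore sits directly on an atom that gains a bond, and C2, the carbon that gains the other new bond, is its neighbour.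

Three matters are open. How high is the barrier in each member? Does the exchange on C6 show at N3-C6, at N4-C2, at both or at neither? Where does each path end?

The barriers come next. Unless something else is named, an energy here is an electronic energy at ωB97M-V/def2-TZVP on geometries from B3LYP-D3(BJ)/def2-SVP in the gas phase and a barrier is counted from the complex of the two partners. From the 3-furyl member to the difluoromethyl member the barrier in electronic energy above the complex of the two partners at ωB97M-V/def2-TZVP//B3LYP-D3(BJ)/def2-SVP in the gas phase goes down by 2.8 kcal/mol, from 26.2 kcal/mol to 23.4 kcal/mol.

The transition states are the next place to look, beginning at the atom that carries the exchanged group. The 3-furyl member has N3-C6 measuring 2.21 Å at the transition state of the 3-furyl member, and the difluoromethyl member has N3-C6 measuring 2.18 Å at the transition state of the difluoromethyl member. The bond at the methyl-bearing carbon comes up after that, along with the progress of both new bonds and the evenness of their formation. By bond order is meant the Wiberg bond order in the IAO basis, at B3LYP-D3(BJ)/def2-SVP. The two members are about the same in the N4-C2 distance, the mean share of their change in bond order that the two forming bonds have made and the synchronicity, all at the transition state.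

Which of the two new bonds has come further within each member? N3-C6 and N4-C2 are about equally far along at the transition state of the 3-furyl member, and at the transition state of the difluoromethyl member, N3-C6 and N4-C2 are about equally far along. How far along the path do the two saddle points lie? In the calculation, the transition state is early in both members.

The path ends at the ring drawn on the right of each reaction, with the varied group on C6 and the methyl group on C2. For these two end points, the reaction energy in electronic energy between the minima at the two ends of the path at ωB97M-V/def2-TZVP//B3LYP-D3(BJ)/def2-SVP in the gas phase for the difluoromethyl member, -73.6 kcal/mol, is lower than that for the 3-furyl member, -69.5 kcal/mol.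

How far do the two barriers depend on the method used for the energy? On the optimised geometries, the 3-furyl member has a 22.6 kcal/mol barrier in electronic energy above the complex of the two partners at B3LYP-D3(BJ)/def2-SVP in the gas phase for the 3-furyl member. The difluoromethyl member has a 20.8 kcal/mol barrier in electronic energy above the complex of the two partners at B3LYP-D3(BJ)/def2-SVP in the gas phase for the difluoromethyl member.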